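The ring of reacting atoms at the saddle point of this step has five members, and they come from two small molecules: `[CH:8]#[N+:2][NH-:4].CC(=O)N[C:3](C)=[CH2:9]>>CC(=O)N[C@:3]1(C)[CH:8]=[N:2][NH:4][CH2:9]1`. As drawn, from left to right, this step is a 1,3-dipolar cycloaddition of a nitrile imine to an alkene.

The nitrile imine is a chain of three heavy atoms, C8, N2 and N4. C8 carries one hydrogen and is joined to N2 by a triple bond. N2 bears a formal positive charge and is joined by a single bond to N4, which bears a formal negative charge and one hydrogen. These two hydrogens are the only substituents on the chain.

The alkene has its double bond between C3 and C9. C9 is a methylene end with two hydrogens. C3 carries no hydrogen; its substituents are a methyl group and the nitrogen of an acetamide group, and that nitrogen has a hydrogen of its own.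

The two ends of the chain are paired with the two ends of the double bond. Two bonds form, C8-C3 and N4-C9. C8 therefore bonds to the substituted alkene carbon, and N4 bonds to the methylene end. C8-N2 drops to a double bond, and C3-C9 drops to a single bond. N2-N4 is drawn as a single bond on both sides of the arrow.

The product, with formal charges gone from N2 and N4, holds a new five-membered ring of C3, C8, N2, N4 and C9, and its one ring double bond lies between C8 and N2. C3 is now a stereocentre, drawn with one configuration, and bears the methyl group and the acetamide nitrogen outside the ring. N4 keeps its hydrogen, and C9 is a ring methylene.

In this class two molecules meet at the saddle point; level, geometries and harmonic frequencies: B3LYP-D3(BJ)/def2-SVP; ideal gases, 298.15 K, 1 atm each; barriers count from the separated molecules. From electronic to Gibbs free energy a barrier adds three changes: zero-point energy, thermal enthalpy, and entropy times minus the temperature. The barrier goes from 7.9 kcal/mol in electronic energy to 22.0 kcal/mol in free energy: by +14.1 kcal/mol. By itself the entropy term is +13.7 kcal/mol: two molecules that moved freely are one unit at the saddle point, and that motion is now vibration. Over 176 counted reactions of the class: a median of +13.2 kcal/mol, +12.5 kcal/mol to +14.3 kcal/mol for four in five; here it lies inside that range. Among these reactions a correction of +13.2 kcal/mol brought the electronic barrier to the one in free energy, within a margin of 1.1 kcal/mol, in at least four cases in five. For this reaction the sum is 21.1 kcal/mol, the computed barrier 22.0 kcal/mol: a gap of 0.9 kcal/mol, inside the margin.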